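At the reactant end of the path stand two molecules. One partner, `C[CH:5]=[N+:4]=[N-:6]`, is a diazo compound: C5 carries a methyl group and one hydrogen and is double-bonded to N4, which bears the positive formal charge, and N4 is double-bonded to N6, which bears the negative one. The other partner, `CCS(=O)(=O)[C:3]#[N:7]`, is a nitrile: C3 is triply bonded to N7 and singly bonded to the sulfur of an ethylsulfonyl group. The step as drawn joins the two: `C[CH:5]=[N+:4]=[N-:6].CCS(=O)(=O)[C:3]#[N:7]>>CCS(=O)(=O)[C:3]1=[N:7][N:6]=[N:4][C@H:5]1C`. As drawn, from left to right, this step is a 1,3-dipolar cycloaddition of a diazo compound to a nitrile.

Reading the two sides against each other, two bonds form, C5-C3 and N6-N7, and these close a ring of five atoms: C3, N7, N6, N4 and C5. C5-N4 drops to a single bond. C3-N7, drawn triple in the nitrile, stands double in the ring. N4-N6 is drawn double on both sides, and neither N4 nor N6 bears a formal charge in the ring. C5 keeps its methyl group and its hydrogen, and C3 keeps the ethylsulfonyl group. Each end of the chain of C5, N4 and N6 has to meet one end of the nitrile unit: C5 goes to C3, and N6 goes to N7.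

The drawing gives the two ends; the path between them is the matter of the calculation. Throughout, the level is B3LYP-D3(BJ)/def2-SVP in the gas phase and the energies are given in electronic energy, unless something else is named; a barrier is counted from the complex of the two partners. For the bonds, by bond order is meant the Wiberg bond order in the IAO basis, by charge the IAO charge.

Where on the path does the transition state lie? The transition state lies at 33% of the stretch of the path in which the bonds change. The two distances to read there belong to C5-C3 and N6-N7. At 33% of the stretch of the path in which the bonds change the electronic energy at B3LYP-D3(BJ)/def2-SVP in the gas phase is 3.8 kcal/mol above the complex of the two partners, with C5-C3 at 2.03 Å (bond order 0.39), N6-N7 at 2.59 Å (0.17). For this saddle point the calculation finds a barrier of 3.8 kcal/mol in electronic energy above the complex of the two partners at B3LYP-D3(BJ)/def2-SVP in the gas phase. Right beside it stands a barrier of 6.8 kcal/mol in electronic energy above the complex of the two partners at ωB97M-V/def2-TZVP//B3LYP-D3(BJ)/def2-SVP in the gas phase.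

How far have the bond changes come at that saddle point? Judged by how far the bond changes have come at the transition state, 26% on average (under 40% early, over 60% late), the transition state is early; the per cent of the stretch says where it lies on the way, which is another measure. Which of the two new bonds has come further there? At the transition state, N6-N7 is less advanced than C5-C3.

Do C5-C3 and N6-N7 change together or one after the other? Along the path N6-N7 lags behind C5-C3. In numbers, C5-C3 is half changed at 39% of the stretch of the path in which the bonds change, and N6-N7 is half changed at 70% of that stretch. In the calculation, along the path the bonds change in one stage.

N6 and N7 are the atoms to look at next, beside C5 and C3. At 75% of the stretch of the path in which the bonds change the electronic energy at B3LYP-D3(BJ)/def2-SVP in the gas phase is 9.8 kcal/mol below the complex of the two partners, with C5-C3 at 1.55 Å (bond order 0.90), N6-N7 at 2.00 Å (0.56). The point at 75% of that stretch is not the path's end: its energy stands 8.4 kcal/mol above the minimum at the product end of the path. The step carries a -18.2 kcal/mol reaction energy in electronic energy between the minima at the two ends of the path at B3LYP-D3(BJ)/def2-SVP in the gas phase.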